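The reaction as drawn is `Fc1cccc([C:1]#[N+:7][O-:4])c1.CO[C:3]#[CH:5]>>CO[c:3]1[o:4][n:7][c:1](-c2cccc(F)c2)[cH:5]1`. On one side, C1 bears a fluorinated phenyl ring and is bound to N7, which carries O4; N7 has the positive formal charge and O4 the negative one. On the other side, C3 of the carbon-carbon triple bond bears a methoxy group, and C5 bears a hydrogen. As drawn, from left to right, this step is a 1,3-dipolar cycloaddition of a nitrile oxide to an alkyne. Two bonds form, C1-C5 and O4-C3, and a ring of five atoms closes in the product.

The forecaster reasoned that the linear dipole should bend only modestly. It also reasoned that the alkyne should lose little in distortion. The forecaster argued that the methoxy group on C3 should push electron density toward C5. It judged that the fluorinated ring should slightly lower the orbitals of the dipole. A good match between the two molecules would then be expected. On the reaction energy the forecaster reasoned that two pi bonds would be replaced by two new sigma bonds. It expected a new aromatic ring to arise and the methoxy group to add some stabilisation by donation into that ring. The forecaster concluded that forming such a ring from an alkyne should be strongly downhill.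

Turning to energies, energies are given in electronic energy at ωB97M-V/def2-TZVP//B3LYP-D3(BJ)/def2-SVP in the gas phase and a barrier is counted from the separated molecules, unless something else is named. For this saddle point the calculation gives a 13.3 kcal/mol barrier in electronic energy above the separated molecules at ωB97M-V/def2-TZVP//B3LYP-D3(BJ)/def2-SVP in the gas phase. The blind forecast of 12.0 kcal/mol for the barrier in electronic energy above the separated molecules at ωB97M-V/def2-TZVP//B3LYP-D3(BJ)/def2-SVP in the gas phase turned out 1.3 kcal/mol too low, which counts as a hit.

That figure is one of several for the same structures, and the geometries stay fixed while the level changes. The barrier in electronic energy above the separated molecules in the gas phase, always with the saddle point and the minima on both sides as optimised at B3LYP-D3(BJ)/def2-SVP, comes to 7.9 kcal/mol at B3LYP-D3(BJ)/def2-SVP, 5.8 kcal/mol at B3LYP-D3(BJ)/6-31G(d), 10.3 kcal/mol at B3LYP-D3(BJ)/def2-TZVP, 11.7 kcal/mol at M06-2X/6-31G(d) and 13.3 kcal/mol at ωB97M-V/def2-TZVP. Set against the level of the optimisation, from B3LYP-D3(BJ)/def2-SVP to B3LYP-D3(BJ)/6-31G(d)//B3LYP-D3(BJ)/def2-SVP the barrier, counted from the separated molecules, falls by 2.1 kcal/mol; both barriers are in electronic energy in the gas phase. In the same comparison, from B3LYP-D3(BJ)/def2-SVP to B3LYP-D3(BJ)/def2-TZVP//B3LYP-D3(BJ)/def2-SVP the barrier, counted from the separated molecules, rises by 2.4 kcal/mol; both barriers are in electronic energy in the gas phase. Third in this series, from B3LYP-D3(BJ)/def2-SVP to M06-2X/6-31G(d)//B3LYP-D3(BJ)/def2-SVP the barrier, counted from the separated molecules, rises by 3.8 kcal/mol; both barriers are in electronic energy in the gas phase.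

Continuum media come last, and two models of each solvent are available. At B3LYP-D3(BJ)/def2-SVP, in electronic energy, a conductor-like polarizable continuum model of toluene in place of the gas phase raises the barrier, counted from the separated molecules, by 1.4 kcal/mol, while at B3LYP-D3(BJ)/def2-SVP, in electronic energy, the SMD (solvation model based on density) continuum model of toluene in place of the gas phase raises the barrier, counted from the separated molecules, by 1.7 kcal/mol. For the second solvent, at B3LYP-D3(BJ)/def2-SVP, in electronic energy, a conductor-like polarizable continuum model of acetonitrile in place of the gas phase raises the barrier, counted from the separated molecules, by 2.5 kcal/mol, while at B3LYP-D3(BJ)/def2-SVP, in electronic energy, the SMD (solvation model based on density) continuum model of acetonitrile in place of the gas phase raises the barrier, counted from the separated molecules, by 2.3 kcal/mol.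

The path ends at the ring `COc1cc(-c2cccc(F)c2)no1`. The step has a reaction energy of -90.0 kcal/mol in electronic energy between the minima at the two ends of the path at ωB97M-V/def2-TZVP//B3LYP-D3(BJ)/def2-SVP in the gas phase. It also carries a reaction energy of -83.9 kcal/mol in electronic energy between the minima at the two ends of the path at B3LYP-D3(BJ)/def2-SVP in the gas phase. The calculation adds a reaction energy of -95.4 kcal/mol in electronic energy between the separate, relaxed molecules of the two sides at ωB97M-V/def2-TZVP//B3LYP-D3(BJ)/def2-SVP in the gas phase. The blind forecast of -65.0 kcal/mol for the reaction energy in electronic energy between the separate, relaxed molecules of the two sides at ωB97M-V/def2-TZVP//B3LYP-D3(BJ)/def2-SVP in the gas phase turned out 30.4 kcal/mol too high.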